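`COC(=O)C[C:3](=[CH2:5])[CH2:8][S@@:1](C)=[O:2]>>COC(=O)C[C:3]([CH2:5][O:2][S:1]C)=[CH2:8]`

`C[Si](C)(C)O[C:3](=[CH2:5])[CH2:8][S@@:1](C)=[O:2]>>C[Si](C)(C)O[C:3]([CH2:5][O:2][S:1]C)=[CH2:8]`

As drawn, from left to right, either reaction is a [2,3]-sigmatropic rearrangement of an allylic sulfoxide or selenoxide (the Mislow-Evans type).

One thing differs between the two drawings: the (methoxycarbonyl)methyl member has a (methoxycarbonyl)methyl group on C3, and the trimethylsiloxy member has a trimethylsiloxy group there. Each reactant is a methyl sulfoxide. S1 bears a methyl group and O2, and it is tied through the methylene C8 to C3, which carries the terminal methylene C5 by a double bond. The reacting atoms run O2, S1, C8, C3, C5. In both members C5-O2 forms and C8-S1 breaks. C3-C8 rises to a double bond and C5-C3 drops to a single bond, so the alkene ends up on the other side of C3; S1-O2 also drops to a single bond. O2 stays on S1, and so does the methyl group. The changed group sits directly on C3, the middle carbon of the allyl unit. C3 keeps its three neighbours, and it stands next to C5 and C8, the two carbons that gain or lose a bond. The group's own atoms take no part: a methylene links C3 to the ester carbonyl in the (methoxycarbonyl)methyl member, and an oxygen links C3 to a silicon with three methyls in the trimethylsiloxy member. Each product is an allylic sulfenate ester, with C5 bound to O2 and C8 as the new terminal methylene.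

The kind of energy and the level stay the same throughout: electronic energy, at B3LYP-D3(BJ)/def2-SVP; each structure is the one optimised in the gas phase, and the solvent model is laid on it by a single point; a barrier means, for both members, the height above the reactant at its lowest located minimum; at 1.0 kcal/mol or less a gap counts as too close to call.

For the (methoxycarbonyl)methyl member the barrier in the gas phase is 15.8 kcal/mol, for the trimethylsiloxy member it is 18.6 kcal/mol; the gap is 2.8 kcal/mol, and the lower barrier is the (methoxycarbonyl)methyl member's.

The (methoxycarbonyl)methyl member comes to a barrier of 17.4 kcal/mol in a conductor-like polarizable continuum model of toluene, the trimethylsiloxy member to one of 19.3 kcal/mol; the gap is 1.9 kcal/mol, and the lower barrier is the (methoxycarbonyl)methyl member's.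

Set against the gas phase, the conductor-like model of toluene moves the (methoxycarbonyl)methyl member's barrier by +1.6 kcal/mol and the trimethylsiloxy member's by +0.7 kcal/mol; with its sign, as the trimethylsiloxy member's barrier less the (methoxycarbonyl)methyl member's, the gap reads +2.8 kcal/mol and then +1.9 kcal/mol: a move of 0.9 kcal/mol.

Taking the counted pairs of the class together, 156 pairs of 125 reactions, the sizes of the moves have these medians: 1.5 kcal/mol for a barrier, 0.2 kcal/mol for a gap; for eight of ten gaps the move is 0.6 kcal/mol or less; 86 of the pairs have a gap that is called in the gas phase: in the conductor-like model of toluene the order is kept in 77 of these, turned round in none and too close to call in 9; the count holds this pair too.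

Turning to a further pair of the class, carry the gap over from the gas phase to the conductor-like model of toluene unchanged and allow 0.6 kcal/mol, which covers eight cases of ten; against a gap's 0.2 kcal/mol, a barrier's own median move is 1.5 kcal/mol: twice as much or more; none of these numbers says how accurate the continuum model is.

With 0.9 kcal/mol, the move of this pair's gap lies beyond the 0.6 kcal/mol that eight of ten keep; the pair's order holds: the (methoxycarbonyl)methyl member has the lower barrier in the gas phase and in the conductor-like model of toluene.

How often such an estimate holds was counted on some computed cases of the class; for further cases it may hold less often.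

Outside that comparison, on the same geometries, the more reliable ωB97M-V/def2-TZVP gives gas-phase barriers of 29.9 kcal/mol for the (methoxycarbonyl)methyl member and 31.9 kcal/mol for the trimethylsiloxy member.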